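What the forecaster could see was the reaction as drawn, with its labels: `C=Cc1nnc(-c2cncc(OC[C@@H]3C[C@H]4C[C@H]4[N@H+:1]3[C@:10](C)(Oc3ccccc3)[O-:2])c2)o1.[nH:8]1cccc[c:11]1=[O:5]>>n1cc(cc(c1)-c1nnc(o1)C=C)OC[C@@H]1C[C@@H]2[C@H]([N:1]1[C@:10](Oc1ccccc1)([OH:2])C)C2.c1ccc[n:8][c:11]1[OH:5]`. What it could not see was any number from the calculation.

In kind, the step is a proton relay via 2-pyridone which converts a zwitterionic tetrahedral adduct into the neutral form.

Which bonds have to change? In the reactant N1 carries H1 and a positive charge, and O2 on C10 carries a negative charge. C10 also bears a methyl group and a phenoxy group. The pyridone carries H8 on N8, and O5 sits on C11. Two bonds form, O2-H8 and H1-O5, and two break, N1-H1 and N8-H8. In the products O2 carries the former H8, and O5 carries the former H1.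

How high should the barrier be? The forecaster reasoned that the separated charges would be badly unstabilised in the gas phase. It argued that the phenoxy group would make the alkoxide only slightly less basic. The forecaster concluded that O2 would remain a powerful base toward the proton on N8. It thought H1 would be acidic, with two oxygens on the carbon next to N1. Both contacts in the reactant should be short and polarised, and the forecaster inferred that little movement of the heavy atoms would be needed. It expected the barrier to be governed mainly by small motions that compress those two contacts. Zero-point loss in the stretching modes should reduce it further on the free energy scale.

How far should the two protons have moved at the saddle point? The forecaster reasoned that the strongly basic alkoxide would pull H8 first. O2-H8 should resemble a stretched hydroxyl bond there. H1 should be moving too, and the forecaster argued that charge building on the pyridone oxygen would pull it away from N1. It expected N1-H1 to be clearly elongated, though not fully broken.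

Now the calculation. A neural network potential named OrbMol v2 supplied structures and energies. The measure is gas-phase free energy (low modes after Grimme, 298 K, 1 atm), from the starting minimum; in that minimum the molecules form a single complex.

What does the step cost? The reaction itself comes with a reaction energy that comes to -3.4 kcal/mol between the two end minima, with the products still together as one complex. For the climb, the calculation shows a 1.5 kcal/mol barrier. The blind guess of 3.0 kcal/mol for the barrier turned out 1.5 kcal/mol too high. Only one starting arrangement and conformer of the partners was followed.

Where does H8 stand relative to O2? The product carries an O2-H8 length of 0.99 Å at the product end. The computed saddle point shows O2-H8 of length 1.16 Å in the transition state. The guess of 1.15 Å for O2-H8 came out 0.01 Å too short.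

And on the side that gives H8 away? The reactant contains N8-H8 at 1.04 Å at the start of the path, and the computed saddle point contains N8-H8 at 1.34 Å at the transition state.

What about the bond that forms to O5? The product has H1-O5 at 0.99 Å at the path's product end. On the two forming bonds, O2-H8 at the transition state, 1.16 Å, is shorter than H1-O5, 1.46 Å.

How far has each bond changed in electronic terms? Wiberg bond orders stem from GFN2-xTB. The saddle point carries O2-H8 with a bond order of 0.50 in the transition state, N8-H8 with a bond order of 0.36 and H1-O5 with a bond order of 0.21. The two carbon-oxygen bonds on the list show C10-O2 with a bond order of 1.15 and O5-C11 with a bond order of 1.39.

One bond is left to ask about, the one that holds H1 on the ring nitrogen. The reactant has N1-H1 measuring 1.05 Å at the start of the path. The saddle point has N1-H1 with a bond order of 0.67 in the transition state and N1-H1 at 1.12 Å in the transition structure. The forecast of 1.20 Å for N1-H1 lay 0.08 Å too long. The potential was trained to match ωB97M-V with def2-TZVPD. The energy of the saddle point was lowered by three tenths of a kcal/mol, to match DFT on similar steps.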